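Question: in the addition of the nitrone `C=[N+]([O-])CC(=O)OC` to propyne `C#CC`, which orientation has the lower barrier, and by how much?

Answer: start from the labelled partners, `COC(=O)C[N+:4](=[CH2:7])[O-:2]` and `C[C:5]#[CH:6]`. The nitrone carbon C7 is a bare methylene end, double-bonded to N4 and carrying only hydrogens. N4 bears a formal positive charge and O2 a formal negative charge, and N4 also carries a methylene group that links it to the methyl ester. In propyne the two carbons of the triple bond differ: C5 bears the methyl group and C6 bears a single hydrogen.

C7 and O2 must each find one end of the triple bond, and that can happen in two ways. On the substituted carbon at oxygen path, C7-C6 and O2-C5 form, and the product is `COC(=O)C[N:4]1[CH2:7][CH:6]=[C:5](C)[O:2]1`. On the substituted carbon at carbon path, C7-C5 and O2-C6 form, and the product is `COC(=O)C[N:4]1[CH2:7][C:5](C)=[CH:6][O:2]1`. Both products are five-membered rings holding N4, O2, C7 and the two alkyne carbons, and in each C7-N4 drops to a single bond and C5-C6 to a double bond. The methyl group stands on the ring carbon bonded to O2 in the one product and on the ring carbon bonded to C7 in the other.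

The forecaster reasoned that the ester would draw electron density away from the nitrogen and leave the dipole somewhat electron-poor. It thought that the methyl group would make the triple bond slightly electron-rich and would give C6 the larger coefficient in the filled orbital of the alkyne. The main interaction should then run from that filled orbital into the empty orbital of the dipole, with its larger coefficient expected on C7. Matching the large coefficients would pair C7 with C6 and put O2 on C5. A partial positive charge on the alkyne carbon taking oxygen should also sit better on the methyl-bearing C5. The forecaster expected that the substituted carbon at oxygen path would have the lower barrier. The forecaster judged that a terminal alkyne would discriminate less sharply than an alkene, and it guessed a definite figure for the gap.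

What follows is electronic energy at ωB97M-V/def2-TZVP on geometries from B3LYP-D3(BJ)/def2-SVP in the gas phase wherever nothing else is named, with each barrier counted from the separated molecules. The blind forecast that the substituted carbon at oxygen path would have the lower barrier holds: the barrier in electronic energy above the separated molecules at ωB97M-V/def2-TZVP//B3LYP-D3(BJ)/def2-SVP in the gas phase on the substituted carbon at oxygen path, 10.9 kcal/mol, is lower than that on the substituted carbon at carbon path, 13.3 kcal/mol. On the size of the gap, the blind forecast of 2.0 kcal/mol for the gap by which the substituted carbon at oxygen path would lie below the other, both barriers taken in electronic energy above the separated molecules at ωB97M-V/def2-TZVP//B3LYP-D3(BJ)/def2-SVP in the gas phase, came out 0.4 kcal/mol too small, which counts as a hit.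

Now the transition states. In each path the reacting atoms form a ring of five atoms. The questions at each saddle point are how long the two forming bonds are and how far their bond orders have moved. Bond orders are Wiberg bond orders in the IAO basis, at B3LYP-D3(BJ)/def2-SVP.

Starting with the substituted carbon at oxygen path, the calculation finds C7-C6 at 2.18 Å and O2-C5 at 2.20 Å at the transition state of the substituted carbon at oxygen path. In bond order, C7-C6 stands at 34% of its change in bond order, and O2-C5 stands at 25% of its change in bond order.

On the substituted carbon at carbon path, the optimised structure has C7-C5 at 2.19 Å and O2-C6 at 2.13 Å at the transition state of the substituted carbon at carbon path. Here C7-C5 stands at 34% of its change in bond order, and O2-C6 stands at 29% of its change in bond order. C7-C5 and O2-C6 are about equally far along at the transition state of the substituted carbon at carbon path. For the position on the path, the transition state is early in both paths.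

Put side by side, the barrier in electronic energy above the separated molecules at ωB97M-V/def2-TZVP//B3LYP-D3(BJ)/def2-SVP in the gas phase of the substituted carbon at carbon path lies 2.4 kcal/mol above that of the substituted carbon at oxygen path. The substituted carbon at oxygen path is favoured over the substituted carbon at carbon path, of the paths computed.

The two ring products can be compared in the same way: the reaction energy in electronic energy between the separate, relaxed molecules of the two sides at ωB97M-V/def2-TZVP//B3LYP-D3(BJ)/def2-SVP in the gas phase on the substituted carbon at carbon path, -51.3 kcal/mol, is higher than that on the substituted carbon at oxygen path, -54.6 kcal/mol.

Finally, the barrier in electronic energy above the separated molecules at B3LYP-D3(BJ)/def2-SVP in the gas phase on the substituted carbon at oxygen path, 5.5 kcal/mol, is lower than that on the substituted carbon at carbon path, 7.6 kcal/mol.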